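What the forecaster could see was the drawing of the step, with the bonds that change marked: `CCOC(=O)[N-:1]/[N+:6](C)=[N:8]/C.C[C:2]#[CH:7]>>CCOC(=O)[N:1]1[N:6](C)[N:8](C)[C:2](C)=[CH:7]1`. What it could not see was any number from the calculation. The step drawn here, read from left to right, is a 1,3-dipolar cycloaddition of an azimine to an alkyne. Partner A is `CCOC(=O)[N-:1]/[N+:6](C)=[N:8]/C`, which bears N1, N6 and N8, and partner B is `[CH:7]#[C:2]C`, which bears C2 and C7. The drawing is plain enough. N1 carries the ester group and the negative charge, N6 carries a methyl group and the positive charge, and N8 carries a methyl group. On the alkyne, C2 bears the methyl group and C7 bears the hydrogen. Two new bonds form, N8-C2 and N1-C7, and they close a ring of five atoms. In the product N8-N6 has dropped to a single bond, and C2-C7 stands as a double bond in the ring.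

The forecaster reasoned that N1 would be the nucleophilic end of the dipole. It reasoned that C7 would be the more electrophilic end of the alkyne (probably a mistake, since the methyl group tends to make C7 the more nucleophilic end) and the less hindered one, so N1-C7 should be the more advanced of the two bonds. The forecaster expected N8-C2 to stay the longer bond because N8 would be a neutral azo-type nitrogen and C2 would be shielded by its methyl group. On the barrier, the forecaster argued that an azimine should be a high-lying, electron-rich dipole. It reasoned that the ring closure should have a strong driving force, and that the methyl group on the alkyne should push the barrier up slightly. The forecaster expected an early transition state because the step should be strongly exothermic, and it pictured both bonds still long there.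

Now to the calculation, starting with the optimised saddle point. The structure has N8-C2 measuring 2.18 Å at the transition state; the forecast of 2.32 Å for N8-C2 was 0.14 Å too long, which counts as a hit. The other new bond stands with N1-C7 measuring 2.14 Å. The forecast of 2.17 Å for N1-C7 was 0.03 Å too long, which counts as a hit. N1-C7 at the transition state, 2.14 Å, is shorter than N8-C2, 2.18 Å. For scale, the path ends with N8-C2 measuring 1.41 Å at the product end of the path and N1-C7 measuring 1.43 Å.

To follow the bonding, a convention comes in: bond orders are Wiberg bond orders in the IAO basis and charges are IAO charges, at B3LYP-D3(BJ)/def2-SVP. The two forming bonds stand with a bond order of 0.33 for N8-C2 at the transition state and a bond order of 0.32 for N1-C7. Among the bonds already there, the same structure shows a bond order of 1.35 for N8-N6, a bond order of 2.47 for C2-C7 and a bond order of 1.23 for N1-N6. N8-C2 has made 30% of its change in bond order, and N1-C7 has made 32% of its change in bond order. On average the two forming bonds stand at 31% of their change in bond order. The blind forecast that the transition state would be early holds: the transition state is early. The path has a single stage.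

That leaves the energy. What follows is electronic energy at ωB97M-V/def2-TZVP on geometries from B3LYP-D3(BJ)/def2-SVP in the gas phase wherever nothing else is named, with each barrier counted from the separated molecules. For the step as a whole, the calculation comes to a -62.6 kcal/mol reaction energy in electronic energy between the separate, relaxed molecules of the two sides at ωB97M-V/def2-TZVP//B3LYP-D3(BJ)/def2-SVP in the gas phase. Next comes the price of bending the partners into their saddle-point shapes, set against what they get back from each other. The 10.7 kcal/mol of electronic energy to distort partner A, the 10.3 kcal/mol of electronic energy to distort partner B and the electronic interaction energy of -13.8 kcal/mol between them add up to the barrier of 7.2 kcal/mol in electronic energy above the separated molecules at B3LYP-D3(BJ)/def2-SVP in the gas phase. The electronic distortion energy of partner A at B3LYP-D3(BJ)/def2-SVP in the gas phase, 10.7 kcal/mol, and that of partner B, 10.3 kcal/mol, are about the same. What does a surrounding medium do to that same figure? Going from the gas phase to the SMD (solvation model based on density) continuum model of toluene at B3LYP-D3(BJ)/def2-SVP, in electronic energy, raises the barrier, counted from the separated molecules, by 1.5 kcal/mol. Going from the gas phase to the SMD (solvation model based on density) continuum model of acetonitrile at B3LYP-D3(BJ)/def2-SVP, in electronic energy, raises the barrier, counted from the separated molecules, by 3.8 kcal/mol. Back on the bare molecules, the choice of functional is the last question. On the geometries optimised at B3LYP-D3(BJ)/def2-SVP, the saddle point's and those of the minima on both sides, the barrier in electronic energy above the separated molecules in the gas phase comes to 7.2 kcal/mol at B3LYP-D3(BJ)/def2-SVP, 10.5 kcal/mol at PBE0-D3(BJ)/def2-TZVP, 10.3 kcal/mol at ωB97X-D/def2-SVP, 15.0 kcal/mol at ωB97X-D/def2-TZVP and 12.7 kcal/mol at ωB97M-V/def2-TZVP. The blind forecast of 14.0 kcal/mol for the barrier in electronic energy above the separated molecules at ωB97M-V/def2-TZVP//B3LYP-D3(BJ)/def2-SVP in the gas phase was 1.3 kcal/mol too high, which counts as a hit.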